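Start with the groups on and next to the reacting atoms in `CC(C)[C@@H:5]1[C:3](=O)[CH:7]=[C:4]1Cl>>CC(C)/[CH:5]=[C:4](\Cl)[CH:7]=[C:3]=O`: C5 carries an isopropyl group and one hydrogen, C4 carries a chlorine, C7 carries one hydrogen, and C3 is a ketone carbon. As drawn, from left to right, this step is an electrocyclic ring opening of a cyclobutenone to a vinylketene. What is the reactant, then? You are looking at a four-membered carbon ring. Its double bond joins C7 and C4, and C5 is a stereocentre. What is the product? You now have an open chain, with the isopropyl group on C5 at one end and the oxygen on C3 at the other. Which bond is gone? C3-C5 breaks. What is new on the product side? C4-C5 rises to a double bond and C3-C7 rises to a double bond, while C7-C4 drops to a single bond. You find the isopropyl group and the chlorine drawn on the same side of C4-C5.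

The comparison is of electronic energies in the gas phase; the two levels differ in how the energy is computed, not in the structures: the geometries are those of B3LYP-D3(BJ)/def2-SVP; each reaction energy is taken between the minima at the two ends of the path. For this step the calculation gives a reaction energy of -0.9 kcal/mol at B3LYP-D3(BJ)/def2-SVP and of 0.3 kcal/mol at ωB97M-V/def2-TZVP: the reaction energy shifts by +1.2 kcal/mol; the reaction energy's sign turns between the two levels. Over 127 counted steps of this class, the same change of level shifts the reaction energy by +3.3 kcal/mol in the median, by +1.9 kcal/mol to +5.0 kcal/mol in eight of ten; this step, one of those counted, lies under that span. With a further step of this class in hand, the reaction energy at ωB97M-V/def2-TZVP is estimated as the one at B3LYP-D3(BJ)/def2-SVP plus 3.3 kcal/mol, allowing 1.7 kcal/mol, that span's farthest reach from its median; the margin tells how well the one level can stand in for the other in this class, not how accurate either is. For this step the rule yields -0.9 kcal/mol plus 3.3 kcal/mol, that is 2.4 kcal/mol, where ωB97M-V/def2-TZVP gives 0.3 kcal/mol; the two values lie 2.1 kcal/mol apart, outside the margin.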